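`Cl[C:4][CH2:6]Cc1ccccc1`

Bonds to keep an eye on, H6-C4 and H6-C6, in the reaction as drawn: `Cl[C:4][CH2:6]Cc1ccccc1>>Cl/[CH:4]=[CH:6]/Cc1ccccc1`. As drawn, from left to right, this step is a 1,2-shift of hydrogen in a singlet carbene.

Reactant, for later me: a neutral open chain, with no formal charge drawn anywhere. C4 stands at one end of the chain and is the carbene carbon. As drawn it has two bonds, one to chlorine and one to C6, and it carries no hydrogen. C6 is a methylene carbon. Besides C4, its partners are H6, a second hydrogen with no label, and a further methylene carbon. That further carbon carries the phenyl ring, a ring of six carbons. Together with this carbon, C6 makes up the link of two carbons between C4 and the ring, and the whole group on C6 is a benzyl group.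

The changes are few. H6-C6 breaks and H6-C4 forms in the same step, which makes one bond formed and one bond broken. C6-C4 counts in neither, and it rises to a double bond. Reactant and product are isomers, and no second molecule enters on either side of the arrow. The chlorine, the second hydrogen on C6, the benzyl group and the ring all keep the bonds they have.

The product is a chloroalkene, and what is new in it is the double bond C6-C4. C4 now bears chlorine and the former H6, and C6 bears one hydrogen and the benzyl group, with chlorine and benzyl drawn trans across the double bond.

Counted from the reactant at its lowest located minimum; in this class one molecule passes through the saddle point; all at B3LYP-D3(BJ)/def2-SVP in the gas phase, the geometries and harmonic frequencies too. The energy that vibrations keep at absolute zero, the zero-point energy, differs between starting point and saddle point: that difference is added. The barrier goes from 10.4 kcal/mol in electronic energy to 8.5 kcal/mol with zero-point energy: by -1.9 kcal/mol. Four in five of 117 counted reactions of the class show a correction from -2.6 kcal/mol to -1.6 kcal/mol, median -2.0 kcal/mol. For a further reaction of the class: its electronic barrier less 2.0 kcal/mol, margin 0.6 kcal/mol: enough in at least four of five counted reactions. Here: 8.4 kcal/mol with the median correction, 8.5 kcal/mol by the calculation: 0.1 kcal/mol apart, inside the margin.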